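`C[C@@H:5]1[CH:7]=[C:4](c2ccc(Cl)cc2)[CH2:9][S:6]1(=O)=O>>C/[CH:5]=[CH:7]/[C:4](c1ccc(Cl)cc1)=[CH2:9].O=[S:6]=O`

`C[C@@H:5]1[CH:7]=[C:4](F)[CH2:9][S:6]1(=O)=O>>C/[CH:5]=[CH:7]/[C:4](F)=[CH2:9].O=[S:6]=O`

Each of the two reactions drawn here, read from left to right, is a cheletropic loss of sulfur dioxide from a 3-sulfolene to a diene.

Same in both the 4-chlorophenyl member and the fluoro member: the ring skeleton, the methyl group, the sulfur with its two oxygens, and the bonds that change. Each reactant is a five-membered ring of four carbons and one sulfur. Going round it, S6 is bonded to C5, the drawn stereocentre, which bears the methyl group and one hydrogen. C5 is bonded to C7, which carries one hydrogen, and C7 is double-bonded to C4. C4 is bonded to the methylene carbon C9, and C9 closes the ring at S6.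

C5-S6 and C9-S6 break, so S6 leaves with its two oxygens as sulfur dioxide. No new bond joins atoms that were apart. In the carbon chain, C5-C7 rises to a double bond, C4-C9 rises to a double bond, and C7-C4 drops to a single bond.

The one changed group sits on C4. The 4-chlorophenyl member has a benzene ring attached there through one ring carbon, with chlorine at the position opposite that attachment. The fluoro member has fluorine directly on C4. C4 has no bond to sulfur; it is next to C9, which loses its bond to S6, and it is an end of both C7-C4 and C4-C9.

Besides sulfur dioxide, each reaction gives an open-chain diene: C9 is a terminal methylene, C4 bears the changed group, and C5 bears the methyl group, with C5-C7 drawn trans.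

No structure is optimised anew for the other kind of energy: geometries and harmonic frequencies are those of B3LYP-D3(BJ)/def2-SVP; for either member a barrier is the height above the reactant at its lowest located minimum; the barriers are given at B3LYP-D3(BJ)/def2-SVP, in the gas phase, all of them; two barriers that lie 1.0 kcal/mol or less apart count as too close to call; a free energy here means 298.15 K and an ideal gas at 1 atm for every molecule.

In electronic energy one finds a barrier of 19.3 kcal/mol for the 4-chlorophenyl member and of 18.2 kcal/mol for the fluoro member, a gap of 1.1 kcal/mol with the fluoro member as the lower.

The barriers in free energy are 16.8 kcal/mol for the 4-chlorophenyl member and 15.1 kcal/mol for the fluoro member; the fluoro member's is the lower by 1.7 kcal/mol.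

Going from electronic energy to free energy, the barrier of the 4-chlorophenyl member moves by -2.5 kcal/mol, that of the fluoro member by -3.1 kcal/mol; the fluoro member's barrier less the 4-chlorophenyl member's makes a gap of -1.1 kcal/mol before the change and of -1.7 kcal/mol after, a move of 0.6 kcal/mol.

Across 397 counted pairs of 293 reactions in this class, 2.5 kcal/mol is the median size of a barrier's move and 0.4 kcal/mol that of a gap's; eight of ten gaps move by 1.2 kcal/mol or less; counted over the 225 pairs whose gap is called in electronic energy: the same order in free energy in 179, the other order in none, too close to call in 46; this pair is one of those counted.

When a further pair of the class is taken up, what the gap is in electronic energy serves as the estimate in free energy, and eight of ten stay within 1.2 kcal/mol of that; against a gap's 0.4 kcal/mol, a barrier's own median move is 2.5 kcal/mol: twice as much or more; what is counted is what the change of the kind of energy does to a pair's gap, not the error of the harmonic treatment.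

For this pair the gap's move is 0.6 kcal/mol: within the 1.2 kcal/mol that covers eight cases of ten; and the order stands: the lower barrier is the fluoro member's in electronic energy and in free energy.

How often such an estimate holds was counted on some computed cases of the class; for further cases it may hold less often.

On the same geometries the more reliable ωB97M-V/def2-TZVP gives electronic barriers of 32.4 kcal/mol for the 4-chlorophenyl member and 31.2 kcal/mol for the fluoro member.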